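The question is how high the barrier of the step `C1C[N+:8]([O-:6])=[CH:5]C1.C[C:9](C)=[CH:1]C(F)F>>C[C:9]1(C)[C@@H:5]2CCC[N:8]2[O:6][C@H:1]1C(F)F` stands and what its transition state looks like.

On seeing the structures, the forecaster thought that C9 would be the demanding end of the alkene. It reasoned that C9 would end up as a quaternary centre with its two methyl groups beside the nitrone carbon C5. For that reason the forecaster expected C5-C9 to stay long at the transition state. The oxygen O6 should be the more nucleophilic end of the dipole. C1 should be the less encumbered alkene carbon, and the forecaster took it to be somewhat electron-poor beside its difluoromethyl group, which is probably mistaken, since the substituents should make C9 the electron-poor end. From its view of C1, the forecaster reasoned that the contact between O6 and C1 would be the electronically favoured one. It expected O6-C1 to be the shorter of the two forming bonds. On the barrier, the forecaster expected the cost of this addition to go up with the work of building a quaternary carbon against the nitrone ring. It also reasoned that the alkene would give up its hyperconjugation with the methyl groups, and that this loss would add to the barrier. The forecaster judged that the step would be strongly exothermic, since two sigma bonds would arise from one pi bond each. It concluded that the transition state should sit roughly midway between the two ends and count as central.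

As drawn, from left to right, this step is a 1,3-dipolar cycloaddition of a nitrone to an alkene.

Partner A is `[O-:6][N+:8]1=[CH:5]CCC1`, which bears C5, O6 and N8, and partner B is `C[C:9](C)=[CH:1]C(F)F`, which bears C1 and C9. In partner A, N8 carries the formal positive charge and O6 the formal negative charge. C5 bears one hydrogen and is double-bonded to N8 inside a five-membered ring. O6 is attached to N8 alone. In partner B, C9 bears two methyl groups and is double-bonded to C1, which bears the difluoromethyl group and one hydrogen. Two bonds form, C5-C9 and O6-C1, and a new five-membered ring closes through C5, N8, O6, C1 and C9. C5-N8 drops to a single bond, and C9-C1 drops to a single bond. O6 remains bonded to N8, and the product holds two five-membered rings that share the bond between C5 and N8. The path in question is the exo one.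

What does the path look like, and how far apart do the reacting ends stand at its saddle point? The path runs in one stage. The optimised saddle point has C5-C9 at 2.12 Å at the transition state. The forecast of 2.40 Å for C5-C9 is 0.28 Å longer than the calculated value. On the oxygen side the same structure has O6-C1 at 2.04 Å, and the forecast of 2.05 Å for O6-C1 is 0.01 Å longer than the calculated value and counts as a hit. The finished ring carries C5-C9 at 1.56 Å at the product end of the path and O6-C1 at 1.40 Å.

What does the step release, and what does the climb cost? Energies are given in electronic energy at ωB97M-V/def2-TZVP//B3LYP-D3(BJ)/def2-SVP in the gas phase and a barrier is counted from the separated molecules, unless something else is named. For the whole step the calculation gives a -30.2 kcal/mol reaction energy in electronic energy between the separate, relaxed molecules of the two sides at ωB97M-V/def2-TZVP//B3LYP-D3(BJ)/def2-SVP in the gas phase. Between the frontier orbitals of the two molecules, the gap from the HOMO of partner A to the LUMO of partner B at B3LYP-D3(BJ)/def2-SVP, 5.4 eV, is smaller than the gap from the HOMO of partner B to the LUMO of partner A at B3LYP-D3(BJ)/def2-SVP, 6.7 eV. To reach the saddle point both molecules deform, and the electronic distortion energy of partner A at B3LYP-D3(BJ)/def2-SVP in the gas phase, 18.3 kcal/mol, is larger than that of partner B, 14.7 kcal/mol. Against this cost stands an electronic interaction energy of -25.1 kcal/mol between the two distorted partners at the transition state at B3LYP-D3(BJ)/def2-SVP in the gas phase. A first figure for the climb is a barrier of 8.0 kcal/mol in electronic energy above the separated molecules at B3LYP-D3(BJ)/def2-SVP in the gas phase. The main figure for the climb is a barrier of 13.8 kcal/mol in electronic energy above the separated molecules at ωB97M-V/def2-TZVP//B3LYP-D3(BJ)/def2-SVP in the gas phase. The blind forecast of 20.0 kcal/mol for the barrier in electronic energy above the separated molecules at ωB97M-V/def2-TZVP//B3LYP-D3(BJ)/def2-SVP in the gas phase lies 6.2 kcal/mol over the calculated value.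

The remaining question is the look of the transition state. The charges are IAO charges and the bond orders are of Wiberg's kind, in the IAO basis, at B3LYP-D3(BJ)/def2-SVP. For the two new contacts, the bond order of C5-C9 at the transition state, 0.44, and that of O6-C1, 0.39, are about the same. In the bonds of the old framework the saddle point has a bond order of 1.28 for C5-N8 at the transition state, a bond order of 1.39 for C9-C1 and a bond order of 1.21 for O6-N8. Measured from end to end of the path, C5-C9 has made 45% of its change in bond order, and O6-C1 has made 39% of its change in bond order. On average the two forming bonds stand at 42% of their change in bond order. The blind forecast that the transition state would be central holds: this is a central transition state.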